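I start with what is drawn: `CC(C)C[C:7](=[CH2:2])[CH2:4][O:1][C:6]#[N:9]>>CC(C)C[C:7]([CH2:2][N:9]=[C:6]=[O:1])=[CH2:4]`. O1 sits on the methylene carbon C4 and also carries the cyano carbon C6. C6 is triple-bonded to N9. C4 is joined to C7. C7 bears the isobutyl group and a double bond to the methylene end C2. So the cyano group hangs through O1 on one end of the allyl unit, and C2 is the other end.

I read the changes now. N9-C2 forms. O1-C4 breaks. C4-C7 rises to a double bond and C7-C2 drops to a single bond. C6-O1 rises to a double bond and C6-N9 drops from a triple to a double bond. That makes one new bond and one lost bond. The atoms O1, C4, C7, C2, N9 and C6 make a ring of six at the transition state.

The step drawn here, read from left to right, is a [3,3]-sigmatropic rearrangement of an allylic cyanate or thiocyanate to an isocyanate or isothiocyanate.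

What should the path look like from these structures alone? The forecaster reasoned that the shift would pass through a single cyclic transition state, so the path should have one stage. The forecaster thought that the departing oxygen fragment would be a well stabilised cyanate anion. It reasoned that the allylic carbon C4 could carry positive character spread onto C7 and C2, but it was mistaken about C7, since an allyl cation shares its charge between its end carbons, here C4 and C2. The forecaster expected the breaking of O1-C4 to run ahead of the forming of N9-C2. The forecaster argued that the isocyanate should be considerably more stable than the cyanate, so the step would be clearly exothermic. The forecaster concluded that a strongly downhill shift should have an early transition state. The forecaster inferred a barrier height from these same considerations.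

Now I walk the path. Energies are given in electronic energy at B3LYP-D3(BJ)/def2-SVP in the gas phase and a barrier is counted from the minimum at the reactant end of the path, unless something else is named. The charges are IAO charges and the bond orders are of Wiberg's kind, in the IAO basis. I take N9-C2 and O1-C4 as my two gauges: the point at 2% of the stretch of the path in which the bonds change has an electronic energy at B3LYP-D3(BJ)/def2-SVP in the gas phase of 7.8 kcal/mol above the minimum at the reactant end of the path, with 2.76 Å for N9-C2 (bond order 0.03), 1.56 Å for O1-C4 (0.77).

Where does the transition state lie? The transition state comes at 33% of the stretch of the path in which the bonds change. The blind forecast that the transition state would be early holds: judged by how far the bond changes have come at the transition state, 38% on average (under 40% early, over 60% late), the transition state is early; the per cent of the stretch says where it lies on the way, which is another measure.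

How high is the climb to it? The calculation gives a barrier of 19.5 kcal/mol above the minimum at the reactant end of the path, in electronic energy at ωB97M-V/def2-TZVP//B3LYP-D3(BJ)/def2-SVP in the gas phase. The path itself has a barrier of 15.7 kcal/mol above the minimum at the reactant end of the path, in electronic energy at B3LYP-D3(BJ)/def2-SVP in the gas phase. The blind forecast of 23.0 kcal/mol for the barrier in electronic energy above the minimum at the reactant end of the path at B3LYP-D3(BJ)/def2-SVP in the gas phase was 7.3 kcal/mol too high.

Do the two bonds change together or one after the other? The blind forecast that O1-C4 would change before N9-C2 along the path holds: along the path N9-C2 lags behind O1-C4. I check each bond in turn. O1-C4 is half changed at 28% of the stretch of the path in which the bonds change. N9-C2 is half changed at 61% of that stretch.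

Does the path hold one stage or more? The blind forecast that the path would run in one stage holds: along the path the bonds change in one stage.

I look again at N9-C2 and O1-C4: the point at 52% of the stretch of the path in which the bonds change has an electronic energy at B3LYP-D3(BJ)/def2-SVP in the gas phase of 12.4 kcal/mol above the minimum at the reactant end of the path, with 2.17 Å for N9-C2 (bond order 0.38), 2.26 Å for O1-C4 (0.17). The path goes on beyond the point at 52% of that stretch: the energy there is still 44.1 kcal/mol above the minimum at the product end of the path. The step has a reaction energy that comes to -31.7 kcal/mol between the minima at the two ends of the path, in electronic energy at B3LYP-D3(BJ)/def2-SVP in the gas phase.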